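What can be trusted before any number is the drawing: `N#CC[N:3]=[N+:7]=[N-:4].CC(C)(C)O[C:9](C)=[CH2:8]>>CC(C)(C)O[C@@:9]1(C)[N:3](CC#N)[N:7]=[N:4][CH2:8]1`. N3 carries the cyanomethyl group, and N7 links it to the terminal nitrogen N4. C9 carries a methyl group and the tert-butoxy group, and C8 is the bare methylene end of the double bond. Two bonds form: N3-C9 and N4-C8. The product holds a ring of five atoms.

As drawn, from left to right, this step is a 1,3-dipolar cycloaddition of an azide to an alkene.

What might one foresee from these structures alone? The forecaster reasoned that the tert-butoxy group would push electron density into the double bond. It reasoned that the cyanomethyl group would make the azide a better acceptor. The forecaster expected a lower barrier than for a plain azide with a plain alkene. As to the energy of the whole step, two new single bonds should pay for the two pi bonds they replace. The forecaster expected ring closure and lost azide delocalization to take back part of that gain. It expected the new quaternary centre at C9 to erode the gain further. The forecaster concluded that the step would run clearly downhill.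

What has to be fixed before a height can be quoted?

Unless something else is named, an energy here is an electronic energy at ωB97M-V/def2-TZVP on geometries from B3LYP-D3(BJ)/def2-SVP in the gas phase and a barrier is counted from the separated molecules.

On that footing the calculation places the saddle point at a 16.7 kcal/mol barrier above the separated molecules, in electronic energy at ωB97M-V/def2-TZVP//B3LYP-D3(BJ)/def2-SVP in the gas phase. The blind forecast of 16.0 kcal/mol for the barrier in electronic energy above the separated molecules at ωB97M-V/def2-TZVP//B3LYP-D3(BJ)/def2-SVP in the gas phase was 0.7 kcal/mol too low, which counts as a hit.

Is that the height that matters, though? Vibrations come next, and the first correction brings a 17.8 kcal/mol barrier above the separated molecules, in electronic energy with zero-point energy at ωB97M-V/def2-TZVP//B3LYP-D3(BJ)/def2-SVP in the gas phase. Next in line stands a 17.2 kcal/mol barrier above the separated molecules, in enthalpy at ωB97M-V/def2-TZVP//B3LYP-D3(BJ)/def2-SVP in the gas phase. What happens once temperature and pressure enter the count? Here the calculation has a 31.5 kcal/mol barrier above the separated molecules, in free energy (harmonic, 1 atm) at ωB97M-V/def2-TZVP//B3LYP-D3(BJ)/def2-SVP in the gas phase. A separate treatment of the soft vibrations yields a 31.9 kcal/mol barrier above the separated molecules, in free energy (low modes after Grimme, 1 atm) at ωB97M-V/def2-TZVP//B3LYP-D3(BJ)/def2-SVP in the gas phase.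

The standard state names the pressure or concentration at which each molecule is counted, and for a free energy of dissolved molecules that reference is a fixed molarity. At that reference the climb comes out as a 29.6 kcal/mol barrier above the separated molecules, in free energy (harmonic, 1 M) at ωB97M-V/def2-TZVP//B3LYP-D3(BJ)/def2-SVP in the gas phase. The soft-mode treatment at the same reference yields a 30.0 kcal/mol barrier above the separated molecules, in free energy (low modes after Grimme, 1 M) at ωB97M-V/def2-TZVP//B3LYP-D3(BJ)/def2-SVP in the gas phase.

From where should the climb be counted? The partners can also start as a complex at the reactant end of the path. Counted from the complex of the two partners the barrier in electronic energy at B3LYP-D3(BJ)/def2-SVP in the gas phase is 7.0 kcal/mol higher than counted from the separated molecules. The depth of the complex is no sharp number here: in a double-zeta basis close partners borrow each other's basis functions, and that lowers both the complex and the transition state by a few kcal/mol against the separated molecules. With the complex as the zero, the climb comes to a 21.5 kcal/mol barrier above the complex of the two partners, in electronic energy at ωB97M-V/def2-TZVP//B3LYP-D3(BJ)/def2-SVP in the gas phase. The same zero also carries a 25.0 kcal/mol barrier above the complex of the two partners, in free energy (harmonic, 1 M) at ωB97M-V/def2-TZVP//B3LYP-D3(BJ)/def2-SVP in the gas phase.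

Where does the step lead? The path ends with a reaction energy of -26.3 kcal/mol between the minima at the two ends of the path, in electronic energy at ωB97M-V/def2-TZVP//B3LYP-D3(BJ)/def2-SVP in the gas phase. Its two ends also show a reaction energy of -22.7 kcal/mol between the minima at the two ends of the path, in electronic energy at B3LYP-D3(BJ)/def2-SVP in the gas phase. The calculation also has a reaction energy of -31.1 kcal/mol between the separate, relaxed molecules of the two sides, in electronic energy at ωB97M-V/def2-TZVP//B3LYP-D3(BJ)/def2-SVP in the gas phase. On this last quantity, the blind forecast of -24.0 kcal/mol for the reaction energy in electronic energy between the separate, relaxed molecules of the two sides at ωB97M-V/def2-TZVP//B3LYP-D3(BJ)/def2-SVP in the gas phase was 7.1 kcal/mol too high.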